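You begin with the groups at the reacting atoms of `C=[C:2](N)[CH:4](C)[C-:5]=[NH2+:9]>>C=[C:2](N)/[C:5]([NH2:9])=[CH:4]\C`: C2 carries an amino group and a double bond to a methylene end, C4 carries a methyl group and one hydrogen, and C5 is bonded to nothing but C4 and N9, which has two hydrogens. This step is classed by the bonds that change in it: a carbon-carbon bond forms, a carbon-carbon bond breaks, a carbon-carbon single bond becomes a double bond and a carbon-nitrogen double bond becomes a single bond; the other members are steps that start from one molecule, taken from a public data set and computed anew, that share this pattern. Membership goes by the changing bonds and by which of them share an atom, not by what else the molecule bears; the largest member has 9 non-hydrogen atoms.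

What is the starting molecule, then? It is an open chain with a pair of formal charges: C5 bears a formal minus charge, N9 a formal plus charge, and these two atoms share a double bond. C4 is singly bonded to both C2 and C5, and the molecule as a whole is neutral. Which bonds have to change? Look at C2: it is attached to C4 in the reactant and to C5 in the product. C5-C2 forms and C2-C4 breaks in the same step, while C5-N9 drops to a single bond and C5-C4 rises to a double bond. At the saddle point three of the four labelled atoms, C2, C4 and C5, form a ring, and N9 lies outside it. What is new in the product? It is a diene with no formal charges: the double bond C5-C4 stands next to the methylene double bond at C2, and C5 now bears C2 and N9 as an amino group.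

One level throughout, B3LYP-D3(BJ)/def2-SVP, geometries and harmonic frequencies included; 298.15 K, an ideal gas at 1 atm; in this class one molecule passes through the saddle point; each barrier is taken from the minimum at the reactant end of the path. To reach a free energy of activation the electronic barrier is corrected for zero-point energy, for thermal enthalpy and, through minus the temperature times its change, for entropy. A correction of -1.4 kcal/mol leads from this step's barrier of 39.6 kcal/mol in electronic energy to 38.2 kcal/mol in free energy. Counted over 114 of the class's steps, the correction has a median of -1.3 kcal/mol; the middle four fifths reach from -2.2 kcal/mol to -0.5 kcal/mol; the step told here lies inside that range. To estimate a further step of this class, take 1.3 kcal/mol off its electronic barrier and expect to be within 0.9 kcal/mol, as for at least four in five counted steps. Here: 38.3 kcal/mol with the median correction, 38.2 kcal/mol by the calculation: 0.1 kcal/mol apart, inside the margin.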